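Start with what is drawn. In `COC(=O)[C:2](C#N)=[N+:3]=[N-:9]` the carbon C2 carries an ester group and a cyano group, and it is joined through N3 to the terminal nitrogen N9. In `C[CH:7]=[CH2:8]` the carbon C7 carries a methyl group, while C8 is an unsubstituted methylene end.

Which bonds must change? C2-C8 forms and N9-C7 forms, and the result is `COC(=O)[C@@:2]1(C#N)[N:3]=[N:9][C@@H:7](C)[CH2:8]1`, where C2 has become a saturated carbon with four substituents. At the transition state the reacting atoms form a ring of five atoms, with the ester carbonyl group s-cis to the reacting C2-N3 double bond.

How high would one put the climb from the structures alone? The forecaster reasoned that the two groups on C2 and the methyl group on the alkene bring the frontier orbitals of the two molecules closer. It reasoned that this should ease the addition compared with an unactivated pair, but that bending the linear diazo unit would still cost energy.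

And the reaction energy? The forecaster argued that two new single bonds in exchange for the alkene's pi bond and part of the diazo system should release energy. It thought that the conjugation of C2 with its ester and cyano groups would be given up in the product, so that the release should be tempered.

A convention comes before any number: energies are given in electronic energy at ωB97M-V/def2-TZVP//B3LYP-D3(BJ)/def2-SVP in the gas phase, unless something else is named, and a barrier is counted from the separated molecules. For this saddle point the calculation finds a 20.3 kcal/mol barrier in electronic energy above the separated molecules at ωB97M-V/def2-TZVP//B3LYP-D3(BJ)/def2-SVP in the gas phase. On the height of the climb, the blind forecast of 16.0 kcal/mol for the barrier in electronic energy above the separated molecules at ωB97M-V/def2-TZVP//B3LYP-D3(BJ)/def2-SVP in the gas phase lies 4.3 kcal/mol under the calculated value. The blind forecast of -33.0 kcal/mol for the reaction energy in electronic energy between the separate, relaxed molecules of the two sides at ωB97M-V/def2-TZVP//B3LYP-D3(BJ)/def2-SVP in the gas phase lies 1.7 kcal/mol under the calculated value and counts as a hit.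

What does the same saddle point cost in other kinds of energy? Zero-point energy is the vibrational energy that a molecule keeps even in its lowest state. With it included, the same climb becomes a 21.7 kcal/mol barrier in electronic energy with zero-point energy above the separated molecules at ωB97M-V/def2-TZVP//B3LYP-D3(BJ)/def2-SVP in the gas phase. For the enthalpy, going from electronic energy to enthalpy at B3LYP-D3(BJ)/def2-SVP in the gas phase moves the barrier, counted from the separated molecules, by 0.7 kcal/mol, which counts as about the same.

The free energy is the next kind, and here going from electronic energy to free energy (harmonic, 1 atm) at B3LYP-D3(BJ)/def2-SVP in the gas phase raises the barrier, counted from the separated molecules, by 14.0 kcal/mol. With the low modes treated after Grimme, the computed value is a 34.7 kcal/mol barrier in free energy (low modes after Grimme, 1 atm) above the separated molecules at ωB97M-V/def2-TZVP//B3LYP-D3(BJ)/def2-SVP in the gas phase.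

What remains is the standard state. Taken with harmonic modes, the saddle point stands at a 32.4 kcal/mol barrier in free energy (harmonic, 1 M) above the separated molecules at ωB97M-V/def2-TZVP//B3LYP-D3(BJ)/def2-SVP in the gas phase.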